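`c1ccc([N-:4][N+:8]#[CH:6])cc1.COC[C:7]#[N:2]`

Both reactions start from the same molecule, `c1ccc([N-:4][N+:8]#[CH:6])cc1`: a phenyl ring on N4, N4 bonded to N8, and N8 bonded to the end carbon C6. Both also use a partner with a cyano group, C7 bonded to N2, and in both the step closes a five-membered ring. The methoxymethyl reaction is `c1ccc([N-:4][N+:8]#[CH:6])cc1.COC[C:7]#[N:2]>>COC[c:7]1[n:4](-c2ccccc2)[n:8][cH:6][n:2]1`, and the oxazol-2-yl reaction is `c1ccc([N-:4][N+:8]#[CH:6])cc1.c1coc([C:7]#[N:2])n1>>c1ccc(-[n:4]2[n:8][cH:6][n:2][c:7]2-c2ncco2)cc1`.

Reading the drawings, two new bonds have to form: C6-N2 and N4-C7. The new ring holds N4, N8, C6, N2 and C7, with the phenyl ring on N4 and the varied group on C7.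

That group on C7 is the one thing changed. In one reaction it is a methoxymethyl group, joined through its methylene carbon. In the other it is an oxazol-2-yl ring, joined through the ring carbon between oxygen and nitrogen. The change sits right on C7, an atom that gains a bond, and N2 stands next to C7. What does the swap do to the barrier? Does the new bond at C7 look different at the transition state? Does anything reach N2, and with it C6-N2?

The barrier comes before the details. Unless something else is named, an energy here is an electronic energy at ωB97M-V/def2-TZVP on geometries from B3LYP-D3(BJ)/def2-SVP in the gas phase, and a barrier is counted from the separated molecules. For this pair, the calculation finds that from the oxazol-2-yl member to the methoxymethyl member the barrier in electronic energy above the separated molecules at ωB97M-V/def2-TZVP//B3LYP-D3(BJ)/def2-SVP in the gas phase goes down by 1.1 kcal/mol, from 7.4 kcal/mol to 6.3 kcal/mol.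

Now each transition state, bond by bond. Bond orders are Wiberg bond orders in the IAO basis and charges are IAO charges, at B3LYP-D3(BJ)/def2-SVP. How far along the path does each member stand? The transition state is early in both members. The group stands on C7. Start with N4-C7 at that carbon, then go across the ring to C6-N2. The two members are about the same in the share of its change in bond order that C6-N2 has made, the share of its change in bond order that N4-C7 has made, the charge on C6 and the charge on C7, all at the transition state.

The nitrogens come next. At N2, the atom next to C7, the charge on N2 at the transition state of the oxazol-2-yl member, -0.21 e, is more positive than that at the transition state of the methoxymethyl member, -0.24 e. Over on the phenyl-bearing molecule, the calculation has -0.23 e on N4 at the transition state of the oxazol-2-yl member and -0.25 e on N4 at the transition state of the methoxymethyl member.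

Where does each step end? Both close the same kind of ring, and for the energy of the whole step the reaction energy in electronic energy between the separate, relaxed molecules of the two sides at ωB97M-V/def2-TZVP//B3LYP-D3(BJ)/def2-SVP in the gas phase for the oxazol-2-yl member, -85.8 kcal/mol, and that for the methoxymethyl member, -84.8 kcal/mol, are about the same.

Returning to the barrier, in the calculation the barrier in electronic energy above the separated molecules at B3LYP-D3(BJ)/def2-SVP in the gas phase for the oxazol-2-yl member, 3.8 kcal/mol, and that for the methoxymethyl member, 3.1 kcal/mol, are about the same.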